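At the reactant end of the path, where no bond has started to change, the reaction as drawn is `Cc1ccc(/[CH:1]=[CH:3]/[CH2:5][B:2](C)C)cc1>>Cc1ccc([C@H:1]([B:2](C)C)[CH:3]=[CH2:5])cc1`. The step drawn here, read from left to right, is a 1,3-borotropic shift of an allylboron compound.

The left-hand structure reads from one end of the chain to the other. A benzene ring carries a methyl group and, para to that group, the carbon C1. C1 bears one hydrogen and is joined by a double bond to C3, which also bears one hydrogen. The ring on C1 and the methylene carbon C5 on C3 stand trans across that double bond. C5 holds the boron atom B2, and B2 bears two methyl groups, so boron has three carbon neighbours: the two methyl carbons and C5.

The right-hand structure has the same atoms, connected differently. B2 sits on C1 and keeps both of its methyl groups, and again it has three carbon neighbours. C1 is a stereocentre as drawn, with four different substituents: one hydrogen, the dimethylboryl group, the methyl-substituted benzene ring and C3. C3 is joined by a double bond to C5, and C5 is now a methylene end with two hydrogens and no boron.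

Four bonds change in this step. One bond forms and one breaks; the other two change their order. The new bond B2-C1 forms, and B2-C5 breaks. C5-C3 rises to a double bond, and C3-C1 drops to a single bond. Boron thus passes from one terminal carbon of the three-carbon chain to the other, while C3 stays between them.

The groups at the reacting atoms are the same on both sides of the arrow. C1 carries the benzene ring with its para methyl group, as well as its hydrogen. C3 carries a single hydrogen and no other group. C5 carries two hydrogens and no other group. B2 carries its two methyl groups throughout.

A bond's progress is the share made of its change in Wiberg bond order from end to end of the path; the energies, electronic, in the gas phase, at B3LYP-D3(BJ)/def2-SVP, count from the minimum at the reactant end of the path. The step has a barrier of 16.4 kcal/mol and a reaction energy of +6.0 kcal/mol. The saddle point has B2-C1 at 1.76 Å (bond order 0.63) and B2-C5 at 1.98 Å (bond order 0.46). The 52 steps of its class, computed alike, have a median of 54% for how far the two forming and breaking bonds have come at the saddle point, and eight of ten lie between 51% and 58%; here it is 61% on the mean: this step lies over the upper end of that span. These steps split at their median reaction energy, +5.4 kcal/mol: the less uphill half has its saddle points at a median of 53%, the other half at 54%: within a point of each other: in this class the two halves do not part; this step is of the more uphill half. Beside two other classes computed alike, from the most downhill on, each with its median reaction energy and the median of how far the bonds have come at its saddle points: 168 steps of the kind a 1,3-dipolar cycloaddition of a nitrile ylide to an alkene: -61.8 kcal/mol, 23%; 124 steps of the kind a transfer of two hydrogens from formic acid to a carbonyl group, drawn as one step: -17.4 kcal/mol, 42%; this step's own class, 52 steps: +5.4 kcal/mol, 54%. Eight of ten or more of the steps of this step's class keep within 4 points of its median; allow for as much on a next step of the class. At the more reliable ωB97M-V/def2-TZVP the median reaction energy for the 1,3-dipolar cycloaddition of a nitrile ylide to an alkene would be about -70 kcal/mol in place of -61.8 kcal/mol.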